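`COC(OC)[C:2](=[O:10])[CH:9]=[C:1]=[O:3].C1C[C:5](=[O:4])C1`

One group changes between the two reactions: the group on C2 is dimethoxymethyl in one member and trifluoromethyl in the other. The dimethoxymethyl member runs as `COC(OC)[C:2](=[O:10])[CH:9]=[C:1]=[O:3].C1C[C:5](=[O:4])C1>>COC(OC)[C:2]1=[CH:9][C:1](=[O:3])[O:4][C:5]2(CCC2)[O:10]1`. The trifluoromethyl member starts from `O=C=CC(=O)C(F)(F)F` and meets the same ketone partner, `O=C1CCC1`.

The drawn structures show where that group stands. Two bonds form, O10-C5 and C1-O4, and a new ring closes. C2-C9 rises to a double bond, and O10-C2, C1-C9 and O4-C5 each drop to a single bond. The varied group stands on C2, an atom that gains no new bonding partner, one bond away from O10, an end of a forming bond. What does the exchange do to the barrier? And what does it do to the two forming bonds and to the charges on the reacting atoms?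

Energies enter with the barrier, and what follows is electronic energy at ωB97M-V/def2-TZVP on geometries from B3LYP-D3(BJ)/def2-SVP in the gas phase wherever nothing else is named, with each barrier counted from the separated molecules. Going from the trifluoromethyl member to the dimethoxymethyl member raises the barrier in electronic energy above the separated molecules at ωB97M-V/def2-TZVP//B3LYP-D3(BJ)/def2-SVP in the gas phase by 3.1 kcal/mol, from 0.5 kcal/mol to 3.6 kcal/mol.

Next come the two transition states, and here by bond order is meant the Wiberg bond order in the IAO basis, by charge the IAO charge, at B3LYP-D3(BJ)/def2-SVP. O10 is the reacting atom bonded to C2. The bond to ask about next is O10-C5, and then C1-O4. How far has each come in the two members, and what charge sits on O10, C1 and C5? The two members are about the same in the share of its change in bond order that O10-C5 has made, the share of its change in bond order that C1-O4 has made, the charge on O10, the charge on C1 and the charge on C5, all at the transition state.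

Within the trifluoromethyl member, which of the two new bonds has come further? C1-O4 is further along than O10-C5 at the transition state of the trifluoromethyl member.

That leaves O4, the oxygen brought in by the ketone. What charge does it carry in each member? The charge on O4 at the transition state of the dimethoxymethyl member, -0.36 e, is more negative than that at the transition state of the trifluoromethyl member, -0.33 e.

Where on the path do the two transition states lie? The transition state is early in both members.

Where does each step end? For the ring product `COC(OC)C1=CC(=O)OC2(CCC2)O1` the calculation has a reaction energy for the dimethoxymethyl member of -28.1 kcal/mol in electronic energy between the separate, relaxed molecules of the two sides at ωB97M-V/def2-TZVP//B3LYP-D3(BJ)/def2-SVP in the gas phase. For `O=C1C=C(C(F)(F)F)OC2(CCC2)O1` it has a reaction energy for the trifluoromethyl member of -29.1 kcal/mol in electronic energy between the separate, relaxed molecules of the two sides at ωB97M-V/def2-TZVP//B3LYP-D3(BJ)/def2-SVP in the gas phase.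

How far does the effect on the barrier hang on the method? The barrier in electronic energy above the separated molecules at B3LYP-D3(BJ)/def2-SVP in the gas phase for the dimethoxymethyl member, -0.8 kcal/mol, is higher than that for the trifluoromethyl member, -4.7 kcal/mol.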